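I begin with the drawing: `CC(=O)OCc1cn[c:2]([O:1]/[CH:7]=[N:9]/C)nc1>>CC(=O)OCc1cn[c:2]([N:9](C)[CH:7]=[O:1])nc1`.

The forecaster thought that C2 would leave O1 and move over to N9 within the one molecule. It reasoned that an imidate would turn into an amide.

I read the structures for myself. C2 sits in a six-membered ring between two ring nitrogens. O1 joins C2 to C7. C7 carries a double bond to N9, and N9 bears a methyl group. The ester group stands on a side chain of the ring. In the product, N9 is bonded to C2, to its methyl group and to C7, and C7 is double-bonded to O1. So C2-N9 forms and C2-O1 breaks. O1-C7 rises to a double bond. C7-N9 drops to a single bond.

As drawn, from left to right, this step is a Chapman rearrangement.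

Now I follow the forecaster toward a barrier. The forecaster pictured one concerted shift through a cyclic arrangement of C2, O1, C7 and N9. It reasoned that N9 would attack C2 with its lone pair while O1 departed. The two ring nitrogens should make C2 strongly electrophilic. They should also carry the negative charge expected on the ring as N9 bonds. The methyl group on N9 should keep that nitrogen nucleophilic. The forecaster judged O1 a good leaving group because its charge would spread at once into the carbonyl forming at C7. All of that would ease the shift. The cyclic arrangement should still cost energy, and pushing C2 toward a tetrahedral shape should cost energy too. The forecaster guessed a barrier from that balance.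

Next come the bonds at the transition state. The forecaster expected both changing bonds to be partly made. The forecaster expected C2-N9 to stand a little longer than C2-O1 because the attack of nitrogen should lead slightly. It guessed a length for each bond on that footing.

One question remains for the forecast. The forecaster reasoned that an amide should lie well below an imidate. That drop in energy should pull the transition state toward the reactant side, but the cyclic constraint should keep it near the middle. The forecaster concluded that the transition state would be central.

Now I go to the calculation, one item at a time. What follows is free energy (harmonic, 1 M) at ωB97M-V/def2-TZVP on geometries from B3LYP-D3(BJ)/def2-SVP in the gas phase, with each barrier counted from the minimum at the reactant end of the path, wherever nothing else is named. Across the whole step I have a reaction energy of -16.4 kcal/mol at ωB97M-V/def2-TZVP//B3LYP-D3(BJ)/def2-SVP in the gas phase, in free energy (harmonic, 1 M), between the minima at the two ends of the path.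

I want the height of the climb. With the saddle point and the minima on both sides kept as optimised at B3LYP-D3(BJ)/def2-SVP, the barrier in free energy (harmonic, 1 M) above the minimum at the reactant end of the path in the gas phase comes to 33.4 kcal/mol at B3LYP-D3(BJ)/def2-SVP, 34.1 kcal/mol at B3LYP-D3(BJ)/6-31G(d), 31.2 kcal/mol at PBE0-D3(BJ)/def2-SVP, 33.9 kcal/mol at ωB97X-D/6-311+G(d,p) and 34.5 kcal/mol at ωB97M-V/def2-TZVP. The blind forecast of 32.0 kcal/mol for the barrier in free energy (harmonic, 1 M) above the minimum at the reactant end of the path at ωB97M-V/def2-TZVP//B3LYP-D3(BJ)/def2-SVP in the gas phase lies 2.5 kcal/mol under the calculated value.

On to the geometry of the saddle point, beginning with the new bond. The path closes with a C2-N9 distance of 1.40 Å at the product end of the path, and the saddle point has a C2-N9 distance of 1.78 Å at the transition state. The forecast of 1.98 Å for C2-N9 is 0.20 Å longer than the calculated value.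

For the bond that breaks, the path opens with a C2-O1 distance of 1.37 Å at the reactant end of the path, and the saddle point has a C2-O1 distance of 1.64 Å at the transition state. The forecast of 1.92 Å for C2-O1 is 0.28 Å longer than the calculated value.

The lengths are done, and I turn to the bonding. By bond order is meant the Wiberg bond order in the IAO basis, by charge the IAO charge, at B3LYP-D3(BJ)/def2-SVP. The saddle point has a bond order of 0.52 for C2-N9 at the transition state and a bond order of 0.60 for C2-O1. Around C7 I read a bond order of 1.28 for O1-C7 and a bond order of 1.61 for C7-N9.

I compare two points of the path for the charges. The nitrogen has a charge of -0.31 e on N9 at the reactant end of the path and a charge of -0.20 e on N9 at the transition state. At the other end of the shift I set a charge of -0.30 e on O1 at the reactant end of the path beside a charge of -0.36 e on O1 at the transition state.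

How far along the path is the saddle point? C2-N9 stands at 47% of its change in bond order. C2-O1 stands at 39% of its change in bond order. On average the two forming and breaking bonds stand at 43% of their change in bond order. The blind forecast that the transition state would be central holds: the transition state is central.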